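In `O=C1n2c3c(cc4CCNCc4c3c3[c:7]c(OC[CH:3]=[CH2:2])ccc23)CC1>>O=C1n2c3c([c:7]4[C@@H:3]([CH2:2])COc4cc3)c3c4c(cc(c32)CC1)CCNC4`, C7 is a ring carbon drawn with an open valence, and the ring carbon next to it bears the oxygen of an allyloxy group. The other neighbour of C7 is a ring-fusion carbon. That oxygen is joined to a methylene group, which carries the alkene carbon C3, and C3 is doubly bonded to the terminal carbon C2. What happens here is an attack of an aryl radical on an allyl group that makes a five-membered ring. One bond is drawn as forming, C3-C7, and none as breaking. In the product the open valence sits on C2, C2-C3 becomes single, and C3 carries C7, C2, the methylene group and one hydrogen.

What remains open can be put as two questions. How near do C3 and C7 stand at the transition state? How far does the C2-C3 distance there lie from its values in the reactant and the product? The calculation places a C2-C3 distance of 1.32 Å at the start of the path. The forming bond shows C3-C7 of length 2.24 Å at the saddle, beside C2-C3 of length 1.36 Å in the transition state. The new ring has C3-C7 of length 1.52 Å at the path's end, with C2-C3 measuring 1.49 Å at the path's product end.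

How high is the barrier, and where does the step finish? For the energies, counting starts at the minimum on the reactant side, with gas-phase free energy (low modes after Grimme, 1 atm and 298 K). OrbMol v2 (a neural network potential) provided the coordinates and energies. The ring closure has a barrier of 4.7 kcal/mol. The step comes out with a reaction energy that comes to -28.7 kcal/mol from start to end of the path. The path was followed from a single initial conformer. The potential imitates ωB97M-V with def2-TZVPD.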